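The bonds to make and break can all be read from the labels of `[CH3:9][OH:8].N#CC[N:2]=[CH2:3]>>[CH2:9]=[O:8].N#CC[NH:2][CH3:3]`. As drawn, from left to right, this step is an uncatalysed transfer of two hydrogens from an alcohol to an imine.

The alcohol is methanol, `[CH3:9][OH:8]`: C9 is its carbon, with three hydrogens, and O8 its oxygen, with one hydrogen. Two of these hydrogens take part, H9 on C9 and H8 on O8. The other two hydrogens on C9 carry no label and stay on that carbon through the step. The imine is `[CH2:3]=[N:2]CC#N`. Its double bond joins N2 to C3. C3 is a methylene end, bearing two unnamed hydrogens and nothing else beyond N2. N2 bears no hydrogen as drawn; its one substituent is a cyanomethyl group, a methylene carbon carrying the cyano group. That group carries no labels, and none of its bonds changes.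

Two bonds break: H9-C9 and O8-H8. Two bonds form: H9-C3 and H8-N2. So H9 passes from carbon to carbon, and H8 from oxygen to nitrogen. C9-O8 rises to a double bond, and C3-N2 drops to a single bond. C9 stays bonded to O8 and C3 stays bonded to N2, and no bond forms between the heavy atoms of the two molecules. Nothing carries a formal charge on either side.

What comes out is formaldehyde, `[CH2:9]=[O:8]`, and the amine `[CH3:3][NH:2]CC#N`, in which N2 now bears the former H8 and C3 is a methyl group holding the former H9.

Counted from the separated molecules: electronic energies, gas phase, geometries from B3LYP-D3(BJ)/def2-SVP throughout. The barrier of this step: 23.9 kcal/mol at B3LYP/def2-SVP; 19.1 kcal/mol at B3LYP-D3(BJ)/def2-SVP; the move, -4.8 kcal/mol. Among the 76 steps of its class computed alike the median move is -6.5 kcal/mol; between -7.9 kcal/mol and -5.5 kcal/mol lie eight of ten: this step lies over the upper end of that span. The barrier at B3LYP/def2-SVP with the class's median added came within 1.4 kcal/mol of the barrier at B3LYP-D3(BJ)/def2-SVP in eight of ten or more of these steps: allow for as much on a next step of the class. For this step the sum did not come within the allowance: 17.4 kcal/mol, 1.7 kcal/mol from its barrier at B3LYP-D3(BJ)/def2-SVP; without the median added the miss is 4.8 kcal/mol; this step is itself among the 76 steps counted. B3LYP-D3(BJ)/def2-SVP puts this step's barrier too low: on the same geometries ωB97M-V/def2-TZVP gives 30.2 kcal/mol.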